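Take a look at the step as drawn, `CC(=O)[N:1]([CH:6]=[O:3])[CH3:5]>>CC(=O)/[N:1]=[CH:6]/[O:3][CH3:5]`, and start with the nitrogen N1. What sits on it? Three groups: an acetyl group, a methyl group with its carbon C5, and a formyl group, whose carbon C6 carries the oxygen O3. On the product side N1 still holds the acetyl group, and you find the methyl group on O3. Which bonds change, then? C5-O3 forms and C5-N1 breaks. N1-C6 rises to a double bond, and C6-O3 drops to a single bond. The methyl group has passed from nitrogen to oxygen within one molecule.

At the saddle point the reacting atoms N1, C6, O3 and C5 form a ring of four atoms. You have that saddle point and the minima on both sides as optimised at B3LYP-D3(BJ)/def2-SVP, and every other level here is a single point on those geometries. Two questions are open now. How high is the barrier at each level? And how far does that number differ from one level to another?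

For what comes next, the level is B3LYP-D3(BJ)/def2-SVP in the gas phase and the energies are given in electronic energy, unless something else is named; a barrier is counted from the minimum at the reactant end of the path. Start with the geometry's own level, where the step has a barrier in electronic energy above the minimum at the reactant end of the path at B3LYP-D3(BJ)/def2-SVP in the gas phase that comes to 74.0 kcal/mol. Next comes a barrier in electronic energy above the minimum at the reactant end of the path at B3LYP/def2-SVP//B3LYP-D3(BJ)/def2-SVP in the gas phase that comes to 73.8 kcal/mol. Now a different name and a different basis set: the step shows a barrier in electronic energy above the minimum at the reactant end of the path at M06-2X/def2-TZVP//B3LYP-D3(BJ)/def2-SVP in the gas phase that comes to 79.4 kcal/mol. And the remaining level? It returns a barrier in electronic energy above the minimum at the reactant end of the path at ωB97M-V/def2-TZVP//B3LYP-D3(BJ)/def2-SVP in the gas phase that comes to 75.5 kcal/mol.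

Now the reaction energies, in the same order. The calculation finds a reaction energy of 20.2 kcal/mol in electronic energy between the minima at the two ends of the path at B3LYP-D3(BJ)/def2-SVP in the gas phase. Beside it stands a reaction energy of 18.8 kcal/mol in electronic energy between the minima at the two ends of the path at B3LYP/def2-SVP//B3LYP-D3(BJ)/def2-SVP in the gas phase. The step then has a reaction energy of 18.0 kcal/mol in electronic energy between the minima at the two ends of the path at M06-2X/def2-TZVP//B3LYP-D3(BJ)/def2-SVP in the gas phase, and finally a reaction energy of 18.3 kcal/mol in electronic energy between the minima at the two ends of the path at ωB97M-V/def2-TZVP//B3LYP-D3(BJ)/def2-SVP in the gas phase.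

So how far does each barrier lie from the one at the geometry's own level? Take the levels in the order you have just met them. To begin with, set against B3LYP-D3(BJ)/def2-SVP, B3LYP/def2-SVP//B3LYP-D3(BJ)/def2-SVP moves the barrier, counted from the minimum at the reactant end of the path, by 0.2 kcal/mol, which counts as about the same, both in electronic energy in the gas phase. Next, set against B3LYP-D3(BJ)/def2-SVP, M06-2X/def2-TZVP//B3LYP-D3(BJ)/def2-SVP raises the barrier, counted from the minimum at the reactant end of the path, by 5.4 kcal/mol, both in electronic energy in the gas phase. Finally, set against B3LYP-D3(BJ)/def2-SVP, ωB97M-V/def2-TZVP//B3LYP-D3(BJ)/def2-SVP raises the barrier, counted from the minimum at the reactant end of the path, by 1.5 kcal/mol, both in electronic energy in the gas phase.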